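`[CH:2]#[N+:1][CH2-:5].C[N:4](C)/[CH:9]=[CH:7]/C=O`

Two bonds have to be made here: C2-C9 forms and C5-C7 forms. Nothing is cut outright. The partners are `[CH:2]#[N+:1][CH2-:5]`, a three-atom unit with C2 and C5 at its two ends and the positively charged N1 between them, and `C[N:4](C)/[CH:9]=[CH:7]/C=O`, an alkene that carries a dimethylamino group through N4 on C9 and an aldehyde group on C7. When both ends of the three-atom unit attach to the two alkene carbons, a ring closes, and the product `C[N:4](C)[C@H:9]1[CH:2]=[N:1][CH2:5][C@@H:7]1C=O` is a five-membered ring. In the drawn structures C9-C7 drops to a single bond. The triple bond between C2 and N1 is drawn as a double bond in the product, and N1 and C5 give up their formal charges. The amino group and the aldehyde group end up on neighbouring ring carbons.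

That leaves the questions a chemist wants settled. How high is the barrier? Where along the bond changes does the transition state lie? How does each of the two new bonds develop along the way, and is there any stop between reactants and product?

Two conventions are needed to read the path. On the energies, barriers are counted from the complex of the two partners; unless something else is named they are given in electronic energy, in the gas phase, at B3LYP-D3(BJ)/def2-SVP. On the bonds, by bond order is meant the Wiberg bond order in the IAO basis.

Start at the reactant end and look at the two gaps that have to close, C2 to C9 and C5 to C7. The calculation finds that at 2% of the stretch of the path in which the bonds change the electronic energy at B3LYP-D3(BJ)/def2-SVP in the gas phase is 6.3 kcal/mol above the complex of the two partners, with C2-C9 at 2.68 Å (bond order 0.07), C5-C7 at 2.88 Å (0.03).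

The next thing to look for is the top of the profile. In the computed path the transition state comes at 38% of the stretch of the path in which the bonds change, and judged by how far the bond changes have come, the transition state is early. What do the two gaps look like at that place? There, at 38% of the stretch of the path in which the bonds change the electronic energy at B3LYP-D3(BJ)/def2-SVP in the gas phase is 13.5 kcal/mol above the complex of the two partners, with C2-C9 at 2.22 Å (bond order 0.35), C5-C7 at 2.51 Å (0.23). In this transition state the aldehyde carbonyl group is s-cis to the reacting C9-C7 double bond.

As a height, this is a barrier in electronic energy above the complex of the two partners at B3LYP-D3(BJ)/def2-SVP in the gas phase that comes to 13.5 kcal/mol. A single-point check on the same geometries returns a barrier in electronic energy above the complex of the two partners at ωB97M-V/def2-TZVP//B3LYP-D3(BJ)/def2-SVP in the gas phase that comes to 13.1 kcal/mol.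

How does each new bond come along when followed by its own bond order? For the bond at the amino-bearing carbon, C2-C9 reaches half of its change at 47% of the stretch of the path in which the bonds change. For the bond at the carbon that carries the aldehyde group, C5-C7 reaches half of its change at 58% of that stretch.

Is there a resting place between the two closures? On this the result is plain: the path has a single stage.

What remains is the product end. The things to check there are how close each of the two new bonds stands to an ordinary carbon-carbon single bond of the ring, and where the energy stands against the starting complex. Close to the end of the computed path, at 97% of the stretch of the path in which the bonds change the electronic energy at B3LYP-D3(BJ)/def2-SVP in the gas phase is 31.7 kcal/mol below the complex of the two partners, with C2-C9 at 1.56 Å (bond order 0.95), C5-C7 at 1.78 Å (0.86).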